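`[CH:2]#[CH:3].FC(F)[S:8][OH:6]>>FC(F)[S@@:8]([CH:3]=[CH2:2])=[O:6]`

`[CH:2]#[CH:3].c1cncc([S:8][OH:6])c1>>c1cncc([S@:8]([CH:3]=[CH2:2])=[O:6])c1`

The two reactions shown share their class: either one, taken from left to right as drawn, is a syn addition of a sulfenic acid to an alkyne over five centres, giving the vinyl sulfoxide.

The single change between the two structures is the group on S8: the difluoromethyl member carries a difluoromethyl group there, and the 3-pyridyl member carries a 3-pyridyl group. The left-hand side of each reaction holds two separate molecules: the alkyne, with a triple bond between C2 and C3, and the sulfenic acid, in which S8 is bonded to O6 and O6 to H6. The right-hand side holds one molecule, the vinyl sulfoxide. In both members, the right-hand side has two bonds that the left-hand side lacks: C3-S8, which joins the vinyl unit to sulfur, and C2-H6, which puts the hydrogen from oxygen on carbon. The O6-H6 bond is gone. C2 and C3 are joined by a double bond on the right-hand side, and S8 and O6 are drawn with a double bond between them. The varied group stands directly on S8, an atom whose bonds change, on both sides of each reaction. It is attached through its own carbon in the difluoromethyl member and through a ring carbon in the 3-pyridyl member.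

The same structures, those optimised at B3LYP-D3(BJ)/def2-SVP, are used at both levels; neither the kind of energy nor the medium changes: each number is an electronic reaction energy in the gas phase; one definition serves both members: right-hand side less left-hand side, taken between the separate, relaxed molecules of the two sides; lower means further towards the negative; at 1.0 kcal/mol or less apart, two reaction energies are too close to call.

The difluoromethyl member's reaction energy at B3LYP-D3(BJ)/def2-SVP amounts to -25.0 kcal/mol, the 3-pyridyl member's to -25.9 kcal/mol: a difference of 0.9 kcal/mol, too close to call.

At B3LYP-D3(BJ)/def2-TZVP, -31.2 kcal/mol is computed as the reaction energy of the difluoromethyl member, -32.6 kcal/mol as that of the 3-pyridyl member; the 3-pyridyl member's reaction energy is the lower of the two, by 1.4 kcal/mol.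

On paper, the 3-pyridyl member's reaction forwards and the difluoromethyl member's backwards add up to an exchange, whose energy is the 3-pyridyl member's reaction energy less the difluoromethyl member's.

The difluoromethyl member's reaction energy shifts by -6.2 kcal/mol between B3LYP-D3(BJ)/def2-SVP and B3LYP-D3(BJ)/def2-TZVP; the 3-pyridyl member's shifts by -6.7 kcal/mol; the difference between the two changes by 0.5 kcal/mol, from -0.9 kcal/mol to -1.4 kcal/mol.

Within the class (279 counted pairs from 200 reactions), one reaction energy shifts by 5.9 kcal/mol and a pair's difference by 0.5 kcal/mol (median sizes); in eight pairs out of ten the difference changes by 1.2 kcal/mol at most; a lower member can be named at B3LYP-D3(BJ)/def2-SVP in 191 pairs: at B3LYP-D3(BJ)/def2-TZVP the same member is lower in 155, the other in none, and the call is too close in 36; this pair is one of the pairs counted for the class.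

For one more pair from the class, carry the difference at B3LYP-D3(BJ)/def2-SVP over unchanged; eight times out of ten the difference at B3LYP-D3(BJ)/def2-TZVP lies within 1.2 kcal/mol of that; in 155 of the 191 ranked pairs the lower member stays the same; single reaction energies are shifted at least twice as much, 5.9 kcal/mol against 0.5 kcal/mol in the median; the counts compare one setting with the other and give no verdict on either level.

Carried over unchanged, this pair's difference would be off by 0.5 kcal/mol, within the 1.2 kcal/mol allowed; at B3LYP-D3(BJ)/def2-SVP no lower member can be named, while at B3LYP-D3(BJ)/def2-TZVP the 3-pyridyl member lies lower.

How often such an estimate holds was counted on some computed cases of the class; for further cases it may hold less often.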